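Question: what happens, bond by bond and in energy, when the isocyanide `[C-:4]#[N+:10]C1CCC1` meets the tetrazine `CO[c:3]1[n:8][n:11][c:1](OC)[n:7][n:2]1`?

Answer: begin at the reactant end of the path, where every bond stands as drawn in the two reactants. The isocyanide carbon C4 carries the formal negative charge and is triple-bonded to N10, which carries the formal positive charge and also holds the four-membered carbon ring. The tetrazine is a six-membered ring that runs C3, N8, N11, C1, N7, N2 and back to C3. Two nitrogen atoms separate C3 from C1 on either side of this ring, and each of the two carbons bears a methoxy group.

The reaction as drawn is `C1CC([N+:10]#[C-:4])C1.CO[c:3]1[n:8][n:11][c:1](OC)[n:7][n:2]1>>CO[C@@:3]12[C:4](=[N:10]C3CCC3)[C@@:1](OC)([N:11]=[N:8]1)[N:7]=[N:2]2`. The step drawn here, read from left to right, is a [4+1] cycloaddition of an isocyanide to a 1,2,4,5-tetrazine.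

In the drawn product, C4-C3 and C4-C1 are the two bonds that form, so the single carbon C4 bridges the ring. C4 keeps N10, and C4-N10 is drawn as a double bond. N10 keeps its four-membered ring. In the old ring, C3-N2, C3-N8, N7-C1 and C1-N11 are drawn as single bonds, while N2-N7 and N11-N8 are drawn as double bonds. Each of C3 and C1 now holds its methoxy oxygen, C4 and two ring nitrogens. Two five-membered rings run through C4: one through C3, N8, N11 and C1, the other through C3, N2, N7 and C1.

Two conventions come in here. Charges are IAO charges and bond orders are Wiberg bond orders in the IAO basis. The setting, unless another is named: electronic energy, B3LYP-D3(BJ)/def2-SVP, the gas phase, with a barrier measured from the complex of the two partners.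

The atoms to watch on the path are C4, C3 and C1. 25% into the stretch of the path in which the bonds change, the electronic energy at B3LYP-D3(BJ)/def2-SVP in the gas phase stands at 18.9 kcal/mol above the complex of the two partners; C4-C3 is 2.32 Å long (bond order 0.12), C4-C1 is 2.33 Å long (0.12).

How high does the path go? The climb comes out as a barrier of 27.5 kcal/mol at B3LYP-D3(BJ)/def2-SVP in the gas phase, in electronic energy, above the complex of the two partners. Beside it stands a barrier of 28.2 kcal/mol at ωB97M-V/def2-TZVP//B3LYP-D3(BJ)/def2-SVP in the gas phase, in electronic energy, above the complex of the two partners.

Where does the transition state lie? 52% of the stretch of the path in which the bonds change lies before the transition state.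

How far has the bond order of the forming bonds changed there? The two forming bonds have made 51% of their change in bond order at the transition state, on average: by that measure (under 40% early, over 60% late) it is central; where it lies on the way, in per cent of the stretch, is another measure.

The path runs in one stage.

Return to C4 and its distances to C3 and C1. 99% into the stretch of the path in which the bonds change, the electronic energy at B3LYP-D3(BJ)/def2-SVP in the gas phase stands at 18.6 kcal/mol above the complex of the two partners; C4-C3 is 1.61 Å long (bond order 0.78), C4-C1 is 1.62 Å long (0.77). The point at 99% of that stretch is not the path's end: its energy stands 2.2 kcal/mol above the minimum at the product end of the path. The calculation gives a 16.4 kcal/mol reaction energy at B3LYP-D3(BJ)/def2-SVP in the gas phase, in electronic energy, between the minima at the two ends of the path.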